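On the left of the step stands `C[N+:5]([CH-:3][C:1](OC(F)(F)F)=[CH2:7])=[CH2:9]`: N5 carries a methyl group and a positive formal charge, C3 carries one hydrogen and a negative formal charge, and C1, the neighbour of C3, carries a trifluoromethoxy group attached through its oxygen. On the right stands `C[N:5]1[CH:3]=[C:1](OC(F)(F)F)[CH2:7][CH2:9]1`. The step drawn here, read from left to right, is a 1,5-electrocyclisation of a C-vinyl azomethine ylide. The reactant is an open chain of five heavy atoms running from C9 through N5, C3 and C1 to C7. Each end of that chain, C9 and C7, is an unsubstituted methylene group, C9 doubly bonded to N5 and C7 doubly bonded to C1. The new bond is C9-C7, which joins the two ends, and the drawing marks no bond as broken. N5-C9 drops to a single bond, and C1-C7 drops to a single bond as well, while C3-C1 rises to a double bond. The product is a neutral five-membered ring of one nitrogen and four carbons. Its double bond has the ring nitrogen on one end, at C3, and the oxygen of the substituent on the other, at C1. The comparison is of electronic energies in the gas phase; both levels are run on one set of geometries, from B3LYP-D3(BJ)/def2-SVP; a reaction energy is the difference between the reactant and the product, each at its lowest located minimum. This step's reaction energy is -38.2 kcal/mol at M06-2X/def2-TZVP and -41.4 kcal/mol at ωB97M-V/def2-TZVP, a shift of -3.2 kcal/mol. Within the class, over 124 counted steps, the shift has a median of -3.5 kcal/mol, eight of ten from -4.4 kcal/mol to -2.1 kcal/mol; this step, one of those counted, lies inside that span. Given a further step of the class, the class's rule gives that step's reaction energy at ωB97M-V/def2-TZVP as the one at M06-2X/def2-TZVP less 3.5 kcal/mol; 1.4 kcal/mol is the margin (how far that span reaches from its median); that margin is on the change of level alone. On this step: -38.2 kcal/mol less 3.5 kcal/mol gives -41.7 kcal/mol, against -41.4 kcal/mol at ωB97M-V/def2-TZVP; the difference, 0.3 kcal/mol, is inside the margin.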